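At the reactant end of the path stand two molecules, the azide `N#CC[N:2]=[N+:8]=[N-:1]` and the aldehyde `CC/[CH:4]=[CH:7]/C=O`, with every bond as drawn. The azide is a chain of three nitrogen atoms. N2 carries the cyanomethyl group, N8 stands in the middle with a formal positive charge, and N1 is the terminal atom with a formal negative charge. In the aldehyde, the carbon-carbon double bond runs between C4 and C7. C4 carries the ethyl group, and C7 carries the formyl group.

As drawn, from left to right, this step is a 1,3-dipolar cycloaddition of an azide to an alkene.

The structure drawn at the other end is `CC[C@@H:4]1[N:1]=[N:8][N:2](CC#N)[C@H:7]1C=O`, a five-membered ring made of N1, N8, N2, C7 and C4. Two bonds must form to close this ring. One new bond joins N2, the nitrogen with the cyanomethyl group, to C7, the carbon with the formyl group. The other new bond joins the terminal atom N1 to C4, the carbon with the ethyl group. C7-C4 drops to a single bond, and N2-N8 drops to a single bond. In the ring as drawn, the ethyl group stands on C4, the formyl group on C7 and the cyanomethyl group on N2.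

Energies are given in electronic energy at B3LYP-D3(BJ)/def2-SVP in the gas phase, unless something else is named, and a barrier is counted from the complex of the two partners. Bond orders are Wiberg bond orders in the IAO basis.

Several things are open at this stage. Where along the path does the transition state lie? How high is the barrier? How many stages does the path have? At what place in the stretch of bond change is each of the two new bonds at its midpoint? And what separates the two ends of the path in energy?

The atoms to watch along the path are the two pairs that the ring must join, N2 with C7 and N1 with C4. At 1% of the stretch of the path in which the bonds change the electronic energy at B3LYP-D3(BJ)/def2-SVP in the gas phase is 9.2 kcal/mol above the complex of the two partners, with N2-C7 at 2.58 Å (bond order 0.04), N1-C4 at 2.56 Å (0.06).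

The next place to look is the top of the climb. The transition state comes at 46% of the stretch of the path in which the bonds change, and judged by how far the bond changes have come, the transition state is early. In the calculation, the climb to that saddle point comes out as a 20.2 kcal/mol barrier in electronic energy above the complex of the two partners at B3LYP-D3(BJ)/def2-SVP in the gas phase. Beside it stands a 23.8 kcal/mol barrier in electronic energy above the complex of the two partners at ωB97M-V/def2-TZVP//B3LYP-D3(BJ)/def2-SVP in the gas phase.

As for the stages, the path has a single stage. The two new bonds can each be placed on the stretch by their midpoints: N2-C7 is half changed at 60% of the stretch of the path in which the bonds change, and N1-C4 is half changed at 51% of that stretch.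

The two pairs of atoms are then read once more, near the close of the stretch. At 96% of the stretch of the path in which the bonds change the electronic energy at B3LYP-D3(BJ)/def2-SVP in the gas phase is 6.5 kcal/mol below the complex of the two partners, with N2-C7 at 1.60 Å (bond order 0.87), N1-C4 at 1.54 Å (0.94).

At 96% of that stretch the path is not yet at its end: the energy there lies 11.2 kcal/mol above the minimum at the product end of the path. The calculation gives a reaction energy in electronic energy between the minima at the two ends of the path at B3LYP-D3(BJ)/def2-SVP in the gas phase that comes to -17.7 kcal/mol.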